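What sits on and next to the reacting atoms? The alkyne `[CH:6]#[C:9]Cc1c(F)c(F)c(F)c(F)c1F` ends in C6, which bears one hydrogen and is triple-bonded to C9. C9 bears a methylene group, and this methylene group carries a benzene ring with five fluorine atoms on it. The sulfenic acid `C[S:5][OH:8]` has its sulfur, S5, bonded to a methyl group and to O8, and O8 bears H8. The reaction as drawn is `Fc1c(F)c(F)c(C[C:9]#[CH:6])c(F)c1F.C[S:5][OH:8]>>C[S@@:5]([C:9](Cc1c(F)c(F)c(F)c(F)c1F)=[CH2:6])=[O:8]`.

The step drawn here, read from left to right, is a syn addition of a sulfenic acid to an alkyne over five centres, giving the vinyl sulfoxide.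

Which bonds change, and between which atoms? Two bonds form and one breaks. O8-H8 breaks, and C6-H8 forms at the terminal alkyne carbon. C9-S5 forms at the internal alkyne carbon, the one bearing the methylene group. C6-C9 is drawn as a triple bond in the alkyne and as a double bond in the product.

What is new in the product? In `[CH2:6]=[C:9](Cc1c(F)c(F)c(F)c(F)c1F)[S@:5](C)=[O:8]`, C6 is a terminal methylene carbon bearing the former H8 and the hydrogen it had in the alkyne. C9 now bears sulfur as its new substituent, next to the methylene group that leads to the fluorinated ring. S5 carries a methyl group, C9 and a doubly bonded oxygen, and it is drawn with a defined configuration.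

How high is the barrier of this step, and where does it stand among steps of its class?

Barriers from the separated molecules, in electronic energy, in the gas phase, on geometries optimised at B3LYP-D3(BJ)/def2-SVP.

This step's barrier is 4.2 kcal/mol at B3LYP-D3(BJ)/def2-SVP and 6.8 kcal/mol at B3LYP-D3(BJ)/def2-TZVP: it moves by +2.6 kcal/mol. The median move among 338 steps of its class computed alike is +1.7 kcal/mol; eight of ten moves range from +1.2 kcal/mol to +2.8 kcal/mol: this step lies inside that span. Take what B3LYP-D3(BJ)/def2-SVP gives for the barrier of a next step computed alike, add the class's median, and the result estimates the B3LYP-D3(BJ)/def2-TZVP barrier within an allowance of 1.1 kcal/mol: among the steps counted the allowance covered eight of ten or more. If nothing is added, this step's barrier at B3LYP-D3(BJ)/def2-SVP is 2.6 kcal/mol off the one at B3LYP-D3(BJ)/def2-TZVP; the median puts the sum at 5.9 kcal/mol, a distance of 0.9 kcal/mol: within the allowance. This step is itself among the 338 steps counted.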